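What could the forecaster see, and what not? It could see structures and the list of changing bonds, and it had no number from any calculation. The reaction as drawn is `C[C:8](C)([NH:6][CH3:4])[CH:1](N)O>>C[C-:8](C)[NH+:6]=[CH2:4].N[CH2:1]O`. On the left, C8 carries two methyl groups, N6 and C1, while C1 carries an amino group and a hydroxyl group. N6 links C8 to the methyl carbon C4, which holds H4. In the drawing, C8-C1 breaks, C4-H4 breaks and C1-H4 forms. The reacting atoms form a ring of five atoms at the transition state: C1, H4, C4, N6 and C8. The fragments that leave are an aminomethanol unit, which now holds H4, and a species with a formal plus charge on N6 and a formal minus charge on C8.

What has to be settled from that drawing alone? The forecaster reasoned that a five-membered array would be an awkward path for a hydrogen transfer. It judged that a carbon with a hydroxyl group and an amino group would be a poor acceptor for a hydride-like hydrogen. It thought that the charge-separated products would sit far above the neutral reactant. The forecaster inferred from these two burdens what the barrier should be. It reasoned that so endothermic a step should have a transition state resembling the products. It expected C8-C1 to be largely broken and H4 to stand close to C1. The forecaster concluded that the transition state would be late.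

Those are claims, and each needs its own test. Before any height can be named, the terms need fixing: unless something else is named, an energy here is an electronic energy at ωB97M-V/def2-TZVP on geometries from B3LYP-D3(BJ)/def2-SVP in the gas phase, and a barrier is counted from the minimum at the reactant end of the path. How far apart are the two ends of the path? They are separated by a reaction energy of 48.7 kcal/mol in electronic energy between the minima at the two ends of the path at ωB97M-V/def2-TZVP//B3LYP-D3(BJ)/def2-SVP in the gas phase. How high is the crest between them? The calculation gives an 86.9 kcal/mol barrier in electronic energy above the minimum at the reactant end of the path at ωB97M-V/def2-TZVP//B3LYP-D3(BJ)/def2-SVP in the gas phase. The blind forecast of 58.0 kcal/mol for the barrier in electronic energy above the minimum at the reactant end of the path at ωB97M-V/def2-TZVP//B3LYP-D3(BJ)/def2-SVP in the gas phase lies 28.9 kcal/mol under the calculated value.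

Next comes the contact that carries the hydrogen to its new carbon. The product side of the path has C1-H4 at 1.11 Å at the product end of the path, and the saddle point has C1-H4 at 1.51 Å at the transition state. The forecast of 1.45 Å for C1-H4 is 0.06 Å shorter than the calculated value and counts as a hit.

What of the carbon-carbon bond that breaks? The optimised structures have C8-C1 at 1.56 Å at the reactant end of the path and C8-C1 at 2.71 Å at the transition state. The forecast of 2.15 Å for C8-C1 is 0.56 Å shorter than the calculated value.

The hydrogen's old bond also needs measuring. The path opens with C4-H4 at 1.11 Å at the reactant end of the path, and the saddle point has C4-H4 at 1.31 Å at the transition state.

Distances are one measure, and the next one needs naming: bond orders are Wiberg bond orders in the IAO basis and charges are IAO charges, at B3LYP-D3(BJ)/def2-SVP. The saddle point has a bond order of 0.27 for C8-C1 at the transition state, a bond order of 0.55 for C4-H4 and a bond order of 0.39 for C1-H4. What of the two bonds at N6? They show a bond order of 1.31 for C8-N6 and a bond order of 1.12 for C4-N6. What do the atoms at the receiving end carry? The path opens with a charge of 0.17 e on C1 at the reactant end of the path and a charge of 0.09 e on H4, and the saddle point has a charge of -0.01 e on C1 at the transition state and a charge of 0.12 e on H4.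

How far has each change gone? C8-C1 has made 71% of its change in bond order, while C4-H4 has made 42% of its change in bond order. In the same terms, C1-H4 has made 42% of its change in bond order. The three forming and breaking bonds have made 51% of their change in bond order on average, with a synchronicity of 0.81 at the transition state. Along the path the bonds change in one stage. The blind forecast that the transition state would be late does not hold: the transition state is central.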